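How does a cyano group shift from one carbon to its neighbour while a three-membered ring closes beside it, all in one step? Let us put the reactant on the board, `C/[C:7](O)=[C:3](/C)[C:2](=O)[C:6]#N`, and next to it the product, `C[C@:7]1(O)[C:2](=O)[C@:3]1(C)[C:6]#N`.

We read the reactant. C7 carries a methyl group and a hydroxyl group and is drawn with a double bond to C3. C3 carries a methyl group and the carbonyl carbon C2. C2 in turn holds the cyano carbon C6. In the product C2, C3 and C7 make a three-membered ring, and the cyano group sits on C3.

So the bookkeeping is short. C2-C7 forms, and that closes the ring. C3-C6 forms. C2-C6 breaks. C7-C3 drops to a single bond. The four reacting atoms, C7, C3, C6 and C2, form a ring of four at the saddle point.

What do the distances look like there? The calculation gives C2-C7 at 1.84 Å and C3-C6 at 1.77 Å and C2-C6 at 1.61 Å at the transition state.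

Distances alone do not tell us what share of its change each bond has made, and for that we turn to bond orders. A word on what we mean: bond orders are Wiberg bond orders in the IAO basis and charges are IAO charges, at B3LYP-D3(BJ)/def2-SVP on the data set's geometries. For the bond that closes the ring the calculation gives C2-C7 with a bond order of 0.47 at the transition state, and for the bond that lets the cyano group go it gives C2-C6 with a bond order of 0.67. How do these two compare once each is set against its own change between reactant and product? On that count, C2-C7 has made 50% of its change in bond order, and C2-C6 has made 35% of its change in bond order. In the calculation, C2-C7 is further along than C2-C6 at the transition state. For the new bond to the cyano carbon, C3-C6 has made 49% of its change in bond order at the transition state.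

What has become of the former double bond? The calculation gives C7-C3 with a bond order of 1.05.

Does the saddle point look like the reactant or like the product? By the calculation, the saddle point is central.

Now we can ask about height. For what follows, energies are given in electronic energy at B3LYP-D3/TZVP in the gas phase, unless something else is named, and a barrier is counted from the reactant as the data set optimised it on its own. Bond orders and charges are ours, at B3LYP-D3(BJ)/def2-SVP on the geometries of the RGD1 data set; the energies are that set's own, at B3LYP-D3/TZVP; the set assigned the saddle point to this reaction with a trained classifier, and it reports no path followed from it at a DFT level. The calculation gives a barrier of 101.9 kcal/mol in electronic energy at B3LYP-D3/TZVP in the gas phase (above the reactant as the data set optimised it on its own). How do the two sides compare? The calculation gives a reaction energy in electronic energy at B3LYP-D3/TZVP in the gas phase (between the molecules of the two sides, each as the data set optimised it on its own) that comes to 29.9 kcal/mol. And the way back, from the three-membered ring to the open chain? For that the calculation gives a reverse barrier in electronic energy at B3LYP-D3/TZVP in the gas phase (above the product as the data set optimised it on its own) that comes to 72.0 kcal/mol.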